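Study notes on one radical step, drawn as `c1(sccc1)-c1c2n([CH:5]CO2)c(cc1Cc1cccc2ccccc12)=O.O(C([CH:4]=[CH2:6])=O)C>>c1cc2c(Cc3c(-c4cccs4)c4n([C@H:5](CO4)[CH2:6][CH:4]C(=O)OC)c(c3)=O)cccc2cc1`. C5 carries one hydrogen, the ring nitrogen next to the ring carbonyl, and a methylene that bears the ring oxygen. On the other partner, C4 carries the ester group and C6 is the bare methylene end. C5-C6 forms and C6-C4 becomes a single bond. In the product the unpaired electron sits on C4, next to the ester group. In kind, the step is an addition of a carbon radical to an alkene that bears an acceptor group.

What would one expect from the structures alone? The forecaster reasoned that the ring nitrogen would make C5 fairly nucleophilic. It thought the acrylate would be a good electron-poor partner, and it argued that this polar match should bring the barrier down. The forecaster expected a clearly exothermic step, since a pi bond would be traded for a stronger sigma bond. It concluded that the transition state should be early and the forming bond long. The forecaster reasoned that the acrylate would be bound to the large aromatic substrate by dispersion. Part of that binding should be lost at the transition state, and the bound pair should give up some soft-mode entropy. The forecaster concluded that both effects would raise the free energy barrier above the bare electronic value.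

Now the calculation. A neural network potential named OrbMol v2 gave the energies and coordinates. Numbers mean gas-phase free energy (low modes treated after Grimme, 1 atm and 298 K), measured from the complex of the two partners.

The forming bond comes out with C5-C6 measuring 2.26 Å in the transition state. The forecast of 2.28 Å for C5-C6 turned out 0.02 Å too long. The alkene bond shows C6-C4 measuring 1.32 Å at the reactant end of the path, next to C6-C4 measuring 1.35 Å in the transition state. Then come C6-C4 measuring 1.48 Å at the path's product end and C5-C6 measuring 1.55 Å at the path's end.

How high is the climb? The step costs a barrier of 8.3 kcal/mol. The blind guess of 10.5 kcal/mol for the barrier was 2.2 kcal/mol too high. On the energy balance, the calculation finds a reaction energy of -15.4 kcal/mol, from start to end of the path. Just one starting arrangement and conformer of the partners was followed. The potential mimics ωB97M-V with def2-TZVPD.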